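In `C=[C:8]=[C:4](C)[N:7](C)[C:3](N)=O>>C=[C:8]([C:3](N)=O)/[C:4](C)=[N:7]/C`, N7 carries a methyl group and two further carbons, the carbonyl carbon C3 and the allene carbon C4, and has no hydrogen. Steps of two public data sets, computed anew, with the same pattern of forming, breaking and order-changing bonds between the same elements make up its class. The reactant is a urea with an allene on one of its two nitrogens. C3 bears the carbonyl oxygen and an amino group, the second nitrogen of the urea, which is unlabelled and keeps its bonds in this step. C4 bears a methyl group, N7 and a double bond to C8. C8 is the central carbon of the allene: it has two double bonds, one to C4 and one to the methylene end, and carries no other group and no hydrogen. Through N7 and C4, the atoms C3 and C8 stand three bonds apart in the reactant. In this step the C3-N7 bond breaks and the C3-C8 bond forms; the carbonyl carbon, with its oxygen and amino group, passes from the nitrogen to the central allene carbon. In the same step C4-N7 rises to a double bond, and C4-C8 drops to a single bond. At the saddle point the reacting atoms C3, N7, C4 and C8 form a ring of four atoms. The methyl groups on N7 and C4 stay bonded where they are drawn. The product is an imine and a primary amide in one molecule: N7 now bears its methyl group and the double bond to C4, and C8 bears the amide carbon C3 and keeps the methylene end. Geometries from B3LYP-D3(BJ)/def2-SVP; on them electronic energies in the gas phase, barriers from the minimum at the reactant end of the path. 0.0 kcal/mol: by so much this step's barrier moves from B3LYP/def2-SVP, 49.0 kcal/mol, to B3LYP-D3(BJ)/def2-SVP, 49.0 kcal/mol. The 196 steps of its class computed alike show -0.1 kcal/mol in the median for that change, eight of ten between -1.3 kcal/mol and +0.7 kcal/mol: this step lies inside that span. The class's median move, -0.1 kcal/mol, is small: what counts on a next step of this class computed alike is the allowance: the barrier at B3LYP/def2-SVP with the median added came within 1.2 kcal/mol of the barrier at B3LYP-D3(BJ)/def2-SVP in eight of ten or more of these steps. On this step itself 49.0 kcal/mol with the median added gives 48.9 kcal/mol, 0.1 kcal/mol from the 49.0 kcal/mol at B3LYP-D3(BJ)/def2-SVP: within that allowance; with nothing added the two barriers lie 0.0 kcal/mol apart; this step is one of the 196 steps counted.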